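`O=[C:4]1[CH2:5][CH:3]=[CH:6][C@@H:8](c2c(F)c(F)c(F)c(F)c2F)[O:9]1>>O=[C:4]=[O:9].Fc1c(F)c(F)c(/[CH:8]=[CH:6]\[CH:3]=[CH2:5])c(F)c1F`

`O=[C:4]1[CH2:5][CH:3]=[CH:6][C@H:8](C2CCCC2)[O:9]1>>O=[C:4]=[O:9].C1CCC(/[CH:8]=[CH:6]\[CH:3]=[CH2:5])C1`

The two reactions shown share their class: either one, taken from left to right as drawn, is a retro-hetero-Diels-Alder loss of carbon dioxide from a 3,6-dihydro-2-pyranone to a diene.

The two structures differ in one group: the pentafluorophenyl member carries a pentafluorophenyl ring where the cyclopentyl member carries a cyclopentyl ring. The left-hand side of each reaction is a single molecule built on a six-membered ring of five carbons and one oxygen. Around that ring, the atoms are C4, the carbonyl carbon; C5, a methylene; C3 and C6, joined by a double bond; C8, which bears one hydrogen and the varied group; and O9, which closes the ring back to C4. The right-hand side of each reaction holds two molecules: carbon dioxide, made up of C4, O9 and the carbonyl oxygen, and an open-chain diene with C5, C3, C6 and C8 in a row. Two bonds of the left-hand side are lost: C5-C4 and C8-O9. C5-C3 rises to a double bond, C6-C8 rises to a double bond, and O9-C4 rises to a double bond, while C3-C6 drops to a single bond. The changed group sits on C8 on each side, directly on an atom whose bonds change. On the left-hand side, C8 is the ring carbon bonded to O9; on the right-hand side, C8 is an end carbon of the diene.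

Lower means more negative or less positive, and a lower member is named only where the two differ by more than 1.0 kcal/mol; reactants and products keep the structures optimised at B3LYP-D3(BJ)/def2-SVP, at whichever level their energy is computed; only the level changes; the reaction energies stay electronic and in the gas phase; both reaction energies are defined alike: the difference between the separate, relaxed molecules of the two sides, with the left-hand side subtracted. The pentafluorophenyl member's reaction energy at B3LYP-D3(BJ)/def2-SVP amounts to -0.3 kcal/mol, the cyclopentyl member's to 4.9 kcal/mol; the difference comes to 5.2 kcal/mol, and the lower value belongs to the pentafluorophenyl member. The reaction energies at B3LYP-D3(BJ)/def2-TZVP are -7.3 kcal/mol (the pentafluorophenyl member) and -2.4 kcal/mol (the cyclopentyl member): a difference of 4.9 kcal/mol, and the pentafluorophenyl member lies lower. On paper, the cyclopentyl member's reaction forwards and the pentafluorophenyl member's backwards add up to an exchange, whose energy is the cyclopentyl member's reaction energy less the pentafluorophenyl member's. From B3LYP-D3(BJ)/def2-SVP to B3LYP-D3(BJ)/def2-TZVP, -7.0 kcal/mol is the shift of the pentafluorophenyl member's reaction energy and -7.3 kcal/mol that of the cyclopentyl member's; that takes the difference from +5.2 kcal/mol to +4.9 kcal/mol: a change of 0.3 kcal/mol. For this class the count runs over 387 pairs, which draw on 306 reactions: the median sizes are 6.6 kcal/mol for the shift of a reaction energy and 0.3 kcal/mol for the change of a difference; in eight pairs out of ten the change stays at 0.8 kcal/mol or less; a lower member can be named at B3LYP-D3(BJ)/def2-SVP in 285 pairs: at B3LYP-D3(BJ)/def2-TZVP the same member is lower in 259, the other in none, and the call is too close in 26; this pair is part of that count. For a pair of the class that was not counted, take the difference at B3LYP-D3(BJ)/def2-TZVP to be its value at B3LYP-D3(BJ)/def2-SVP: within 0.8 kcal/mol of that value eight times out of ten; in 259 of the 285 ranked pairs the lower member stays the same; for a single reaction energy the median shift is 6.6 kcal/mol, two times the difference's 0.3 kcal/mol or more; what is measured is the change of level, not the error of either level. The rule, applied to this pair, misses by 0.3 kcal/mol, within the 0.8 kcal/mol allowed; the ranking is the same both times: the pentafluorophenyl member lies lower at B3LYP-D3(BJ)/def2-SVP and at B3LYP-D3(BJ)/def2-TZVP.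

How often such an estimate holds was counted on some computed cases of the class; for further cases it may hold less often.

The reaction energies are better taken from ωB97M-V/def2-TZVP, which on the same geometries gives +0.4 kcal/mol for the pentafluorophenyl member and +4.9 kcal/mol for the cyclopentyl member. In electronic energy the step for the cyclopentyl member is therefore uphill, not downhill.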